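`CC[C:7]#[N+:8][CH2-:6].C1CC[C:1](=[O:3])C1`

One group separates the two reactions: the substituent on C7 is ethyl in one member and hydrogen in the other. The ethyl member is drawn as `CC[C:7]#[N+:8][CH2-:6].C1CC[C:1](=[O:3])C1>>CC[C:7]1=[N:8][CH2:6][O:3][C:1]12CCCC2`, the hydrogen member as `[CH:7]#[N+:8][CH2-:6].C1CC[C:1](=[O:3])C1>>C1CC[C:1]2(C1)[CH:7]=[N:8][CH2:6][O:3]2`. In both, the ketone `[O:3]=[C:1]1CCCC1` is the partner that supplies C1 and O3: C7-C1 forms, C6-O3 forms, C1-O3 drops to a single bond, C7-N8 drops to a double bond, and a new ring closes through C7, N8, C6, O3 and C1. The varied group stands directly on C7, an atom that gains a bond; C6, another carbon that gains one, is separated from C7 by N8. How high is the barrier with each group? How do the two new bonds stand at the transition state, what charge sits on C7, and where does the step end?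

What follows is electronic energy at ωB97M-V/def2-TZVP on geometries from B3LYP-D3(BJ)/def2-SVP in the gas phase wherever nothing else is named, with each barrier counted from the separated molecules. From the hydrogen member to the ethyl member the barrier in electronic energy above the separated molecules at ωB97M-V/def2-TZVP//B3LYP-D3(BJ)/def2-SVP in the gas phase goes down by 2.2 kcal/mol, from 7.4 kcal/mol to 5.2 kcal/mol.

Now the saddle points. The bond orders are of Wiberg's kind, in the IAO basis and the charges are IAO charges, at B3LYP-D3(BJ)/def2-SVP. The transition state is early in both members. The group stands on C7. The bond to ask about next is C7-C1. The hydrogen member shows 2.11 Å for C7-C1 and 2.30 Å for C6-O3 at the transition state of the hydrogen member, and the ethyl member shows 2.12 Å for C7-C1 and 2.34 Å for C6-O3 at the transition state of the ethyl member. Set side by side, the two members are about the same in the C7-C1 distance, the charge on C6, the charge on C1 and the charge on O3, all at the transition state. C6-O3 is the other new bond, and for this distance C6-O3 at the transition state of the hydrogen member, 2.30 Å, is shorter than that bond at the transition state of the ethyl member, 2.34 Å. Within the ethyl member, which of the two new bonds has come further? The calculation finds that at the transition state of the ethyl member, C7-C1 is further along than C6-O3. C7 itself carries the varied group, and for this atom the charge on C7 at the transition state of the hydrogen member, -0.10 e, is more negative than that at the transition state of the ethyl member, 0.06 e.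

Where does the step end? For the two products, the reaction energy in electronic energy between the separate, relaxed molecules of the two sides at ωB97M-V/def2-TZVP//B3LYP-D3(BJ)/def2-SVP in the gas phase for the hydrogen member, -56.3 kcal/mol, is higher than that for the ethyl member, -58.6 kcal/mol. One last comparison concerns the barrier itself: the barrier in electronic energy above the separated molecules at B3LYP-D3(BJ)/def2-SVP in the gas phase for the hydrogen member, 5.9 kcal/mol, is higher than that for the ethyl member, 3.4 kcal/mol.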